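The forecaster saw the structures of this step and the bonds that change; it saw no number of the calculation. The step as drawn is `C1C[C:3](=[CH2:4])[C:5]1=[CH2:6].COC(=O)[C:7]#[C:2]C(F)(F)F>>COC(=O)[C:7]1=[C:2](C(F)(F)F)[CH2:4][C:3]2=[C:5](CC2)[CH2:6]1`. As drawn, from left to right, this step is a Diels-Alder reaction with an alkyne as the dienophile. Turning an acyl group about its bond to the alkyne carbon can give more than one saddle point, and only one of them is given here, so its barrier is not shown to be the lowest; in a check of twelve reactions of ester and ketone alkynes (b3lyp-d3bj with def2-svp, three starts each, one group turned) two or three were found, the next about as high as the lowest on ten. Partner A is `[CH2:6]=[C:5]1CC[C:3]1=[CH2:4]`, which bears C3, C4, C5 and C6, and partner B is `COC(=O)[C:7]#[C:2]C(F)(F)F`, which bears C2 and C7.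

What can anyone read off these drawings? C3 and C5 are neighbours in a four-membered ring, and each carries a methylene end: C4 on C3, C6 on C5. C2 carries the trifluoromethyl group and C7 carries the ester group. Two bonds form, C4-C2 and C6-C7, and a six-membered ring closes in the product. C3-C5 rises to a double bond inside the four-membered ring. C3-C4 and C6-C5 each drop to a single bond, and the triple bond C7-C2 becomes a double bond.

What has to be known is how hard the climb is, how long the new bonds are at the saddle point, and where along the path that saddle point lies. The structures alone can only prompt expectations on these. The forecaster reasoned that the four-membered ring would keep C4 and C6 ready to react. It reasoned that the diene would need no change of conformation. The forecaster thought that its unsubstituted methylene ends should be easy to approach. The forecaster judged the alkyne strongly activated by its two groups, with the diene as the donor. The forecaster argued that a double bond inside the four-membered ring would add a cost on the product side. The forecaster concluded that the barrier should come from a balance of these factors.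

For the two forming bonds, the forecaster reasoned that the ester group should polarise the triple bond and make C2 the more electrophilic carbon. It reasoned that the trifluoromethyl group on C2 should reinforce this, which is probably mistaken: that group tends to polarise the triple bond the opposite way to the ester. The forecaster expected C4-C2 to be shorter than C6-C7 at the transition state. The forecaster concluded that the transition state should lie early, with a highly activated dienophile and bond formation expected to have gone only part of the way.

Now for the test of each item, beginning with the energy. Unless something else is named, an energy here is an electronic energy at ωB97M-V/def2-TZVP on geometries from B3LYP-D3(BJ)/def2-SVP in the gas phase and a barrier is counted from the separated molecules. What must the partners pay to reach the saddle point, and what do they get back from each other there? The 11.9 kcal/mol of electronic energy to distort partner A, the 13.4 kcal/mol of electronic energy to distort partner B and the electronic interaction energy of -19.7 kcal/mol between them add up to the barrier of 5.6 kcal/mol in electronic energy above the separated molecules at B3LYP-D3(BJ)/def2-SVP in the gas phase. Does the medium matter for that figure? Going from the gas phase to the SMD (solvation model based on density) continuum model of acetonitrile at B3LYP-D3(BJ)/def2-SVP, in electronic energy, moves the barrier, counted from the separated molecules, by 0.8 kcal/mol: the two values count as about the same. And how much rests on the method itself? Keeping the structures of the saddle point and of the minima on both sides as B3LYP-D3(BJ)/def2-SVP gave them, the barrier in electronic energy above the separated molecules in the gas phase is 5.6 kcal/mol at B3LYP-D3(BJ)/def2-SVP, 4.4 kcal/mol at PBE0-D3(BJ)/def2-SVP, 6.8 kcal/mol at PBE0-D3(BJ)/def2-TZVP, 11.3 kcal/mol at ωB97X-D/6-311+G(d,p) and 12.1 kcal/mol at ωB97M-V/def2-TZVP. The blind forecast of 17.0 kcal/mol for the barrier in electronic energy above the separated molecules at ωB97M-V/def2-TZVP//B3LYP-D3(BJ)/def2-SVP in the gas phase turned out 4.9 kcal/mol too high.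

Where does the path end, once the ring has closed? The step comes out with a reaction energy of -70.6 kcal/mol at ωB97M-V/def2-TZVP//B3LYP-D3(BJ)/def2-SVP in the gas phase, in electronic energy, between the separate, relaxed molecules of the two sides.

Next, the geometry of the saddle point, taken one bond at a time. The optimised structure has C6-C7 measuring 2.49 Å at the transition state. The forecast of 2.42 Å for C6-C7 turned out 0.07 Å too short, which counts as a hit. The same structure has C4-C2 measuring 2.18 Å. The forecast of 2.18 Å for C4-C2 turned out exactly right, which counts as a hit. For scale, the finished ring has C6-C7 measuring 1.52 Å at the product end of the path and C4-C2 measuring 1.52 Å.

Two questions remain, one on charge and one on bonding. The bond orders are of Wiberg's kind, in the IAO basis and the charges are IAO charges, at B3LYP-D3(BJ)/def2-SVP. Which frontier pair lies closer in energy? The gap from the HOMO of partner A to the LUMO of partner B at B3LYP-D3(BJ)/def2-SVP, 4.2 eV, is smaller than the gap from the HOMO of partner B to the LUMO of partner A at B3LYP-D3(BJ)/def2-SVP, 7.3 eV. How much charge has crossed at the saddle point? Partner A has given up 0.21 e of charge at the transition state, and partner B has taken up 0.21 e of charge at the transition state.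

And what do the bonds themselves look like at that point? The new links appear as C6-C7 with a bond order of 0.20 at the transition state and C4-C2 with a bond order of 0.34. The four carbons of partner A show C5-C3 with a bond order of 1.24, C6-C5 with a bond order of 1.62 and C3-C4 with a bond order of 1.52. The former triple bond appears as C7-C2 with a bond order of 2.40. How far along does that place the step? The two forming bonds have made 27% of their change in bond order on average. The saddle point also carries a synchronicity of 0.75 at the transition state. The blind forecast that the transition state would be early holds: the saddle point is early.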